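`C/[N:3]=[C:9](\C)[C:8](=[O:2])[NH:6]C`

In this reaction one bond forms, N6-N3, and one bond breaks, N6-C8. Which other reactions change the same bonds, and how high are their barriers? The question is worth putting before anything is computed for the case itself, and the structures come first. The reactant `C/[N:3]=[C:9](\C)[C:8](=[O:2])[NH:6]C` carries an imine nitrogen N3, doubly bonded to C9. C9 is joined to C8, which bears the oxygen O2 and the amide nitrogen N6. In the product `C[N:3]([C:9](C)=[C:8]=[O:2])[NH:6]C` N6 has left C8 and sits on N3. The drawings show what goes with this move: C9-N3 drops to a single bond, and C8-C9 rises to a double bond. C8 is left with two double bonds, one to C9 and one to O2. N6 keeps its hydrogen and its carbon substituent throughout. The atoms N3, C9, C8 and N6 form a ring of four at the transition state, and O2 stands outside it.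

By what are reactions counted as relatives of this one? The class is defined by the bonds that form, break and change their bond order (N6-N3 forms, N6-C8 breaks, and C8-C9 and C8-O2 and C9-N3 change their bond order), by one reactant molecule and by the RGD1 data set, computed anew at B3LYP-D3(BJ)/def2-SVP; nothing else is shared by rule. The numbers of the class are counted over 43 of the reactions of this class from the RGD1 data set that we have computed anew, each with a path of our own that joins its two ends.

An energy needs its convention before it can be read: barriers are counted from the minimum at the reactant end of the path; unless something else is named they are given in electronic energy, in the gas phase, at ωB97M-V/def2-TZVP//B3LYP-D3(BJ)/def2-SVP. With that settled, the anchor of the estimate is a median barrier of the class of 86.4 kcal/mol in electronic energy above the minimum at the reactant end of the path. This median is a number of the class and is not a calculation of the reaction at hand. How does it turn into a forecast for this reaction, and how does that forecast stand against the calculation? As for the barrier, the class card's estimate of 86.3 kcal/mol for the barrier in electronic energy above the minimum at the reactant end of the path at ωB97M-V/def2-TZVP//B3LYP-D3(BJ)/def2-SVP in the gas phase, made without this reaction, came out 5.7 kcal/mol too low. How reliable is such a forecast over the reactions that were counted? The test of the card on itself gives a mean absolute error of 9.7 kcal/mol for the card's own estimate of the barrier in electronic energy (the median of the other members), each member left out in turn.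

Now the case itself. The optimised path of this reaction has a barrier of 92.0 kcal/mol in electronic energy above the minimum at the reactant end of the path at ωB97M-V/def2-TZVP//B3LYP-D3(BJ)/def2-SVP in the gas phase. Where does the product lie? Between the ends of the path the calculation finds a reaction energy of 58.5 kcal/mol in electronic energy between the minima at the two ends of the path at ωB97M-V/def2-TZVP//B3LYP-D3(BJ)/def2-SVP in the gas phase. On the place of the saddle point along the path, the transition state is central.

The same procedure can be applied to geometry. How long are the two changing bonds at the saddle points of the relatives? For the forming bond the count yields a median N6-N3 length of 1.81 Å at the transition states of the class and a 10th-percentile N6-N3 length of 1.71 Å. For the breaking bond it yields a median N6-C8 length of 1.57 Å, with a 10th-percentile N6-C8 length of 1.55 Å and a 90th-percentile N6-C8 length of 1.95 Å. What do these numbers forecast for the present ring of four? For the forming bond, the class card's estimate of 1.81 Å for N6-N3 at the transition state, made without this reaction, came out 0.01 Å too short. For the breaking bond, the class card's estimate of 1.57 Å for N6-C8 at the transition state, made without this reaction, came out 0.01 Å too long. The optimised saddle point of this reaction shows lengths of 1.82 Å for N6-N3 and 1.56 Å for N6-C8 at the transition state.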